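Start with what sits on and next to the reacting atoms in the reaction as drawn, `CC(=O)O[CH:10]=[CH2:7].O=[N+]([O-])c1cccc([C:2](=[O:5])[O:1][OH:8])c1>>CC(=O)O[C@H:10]1[CH2:7][O:8]1.O=[N+]([O-])c1cccc([C:2]([OH:5])=[O:1])c1`. The step drawn here, read from left to right, is an epoxidation of an alkene by a peracid (the Prilezhaev reaction).

The alkene partner is vinyl acetate, `[CH2:7]=[CH:10]OC(C)=O`. Its double bond joins C10 and C7. C7 is a methylene end, carrying two hydrogens and no other group. C10 carries one hydrogen and the acetate oxygen, so the ester group stands directly on one alkene carbon, joined through its oxygen.

The oxidant, `[O:5]=[C:2]([O:1][OH:8])c1cccc([N+](=O)[O-])c1`, is a benzene ring with two groups on it: the peracid group and a nitro group, with a single ring carbon standing between the two ring positions that carry them. In the peracid group, C2 is attached to the ring, bears O5 as its carbonyl oxygen and is singly bonded to O1. O1 is bonded to O8, and O8 carries H8. The oxygen that goes over to the alkene, O8, thus has O1 on one side and H8 on the other, while O5 and O1 both sit on C2.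

Now the changes between the two sides of the drawing. O8 ends up bonded to both alkene carbons: C7-O8 forms and C10-O8 forms. C7-C10 drops to a single bond. O8-O1 breaks and O8-H8 breaks, and H8-O5 forms, which puts H8 on the former carbonyl oxygen. O1-C2 rises to a double bond and C2-O5 drops to a single bond, so the two oxygens on C2 trade roles. That makes three bonds that form and two that break, all in the same step, and three others that change order.

What comes out is `CC(=O)O[C@H:10]1[CH2:7][O:8]1`, an epoxide: a three-membered ring of two carbons and one oxygen, with the acetate group on one ring carbon. C10 keeps its hydrogen and its acetate oxygen, and C7 keeps its two hydrogens. The second product is `O=C(O)c1cccc([N+](=O)[O-])c1`, the carboxylic acid. The bonds of the acetate group, the nitro group and the benzene ring stay as they are drawn.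

At B3LYP-D3(BJ)/def2-SVP in the gas phase: electronic energies, counted from the complex of the two partners; a bond's progress is the share made of its change in Wiberg bond order between the path's two ends. This step's barrier is 19.1 kcal/mol and its reaction energy -53.1 kcal/mol. At the saddle point C7-O8 measures 2.04 Å (bond order 0.34), C10-O8 measures 2.21 Å (bond order 0.21), H8-O5 measures 1.69 Å (bond order 0.12), O8-H8 measures 1.00 Å (bond order 0.73) and O8-O1 measures 1.83 Å (bond order 0.52). On the mean the several forming and breaking bonds have come 24% of their way at the saddle point; the 120 steps of its class computed alike show a median of 28%, eight of ten between 23% and 32%: this step lies at the lower edge of that span, within a point of its end. These steps split at their median reaction energy, -52.6 kcal/mol: the more downhill half has its saddle points at a median of 27%, the other half at 29%: in this class the bonds have come less far at the saddle points of the more downhill steps; this step is of the more downhill half. The 87 classes computed alike, cut in three by their median reaction energies: in the most downhill third (-107.9 kcal/mol to -31.5 kcal/mol) the classes' saddle points lie at a median of 27%, in the middle third at 39%, in the third at the uphill end (-9.5 kcal/mol to +39.7 kcal/mol) at 51%; this step's class, at -52.6 kcal/mol, is of the first third; for related steps textbooks know this direction, the more downhill the earlier the saddle point, as the Hammond postulate. On a next step of this step's class allow for 5 points to either side of the class's median: eight of ten or more of its steps lie within that; less far the more downhill that next step is.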